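At the reactant end of the path every bond still stands as drawn in the cyclobutenone `O=[C:5]1[CH:4]=[C:9](c2ccccc2)[C@H:2]1Cl`. The whole step reads `O=[C:5]1[CH:4]=[C:9](c2ccccc2)[C@H:2]1Cl>>O=[C:5]=[CH:4]/[C:9](c1ccccc1)=[CH:2]/Cl`, and its product, without labels, is `O=C=C/C(=C/Cl)c1ccccc1`. As drawn, from left to right, this step is an electrocyclic ring opening of a cyclobutenone to a vinylketene.

The carbocycle of the reactant has four members, all of them carbon, and a phenyl group stands outside it. Going round that ring, C5 is the carbonyl carbon: it carries the oxygen by a double bond and has single bonds to C4 and to C2. C4 bears one hydrogen and no other group, and it is joined to C9 by the ring's double bond. C9 bears the phenyl group and has a single bond to C2. C2, in turn bonded to C5, bears one hydrogen and the chlorine atom, and it is the one stereocentre of the structure as drawn. The carbonyl group and the chlorine atom thus sit on the two ends of one ring bond, the carbonyl group at C5 and the chlorine at C2, and the phenyl group sits on the ring atom next to C2.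

That ring bond is the one to break. C5-C2 breaks, and no new connection between atoms appears anywhere in the step. The other three changes are changes of order along the remaining chain of atoms. C5-C4 rises to a double bond, so C5 carries two double bonds in the product, one to the oxygen and one to C4. C9-C2 rises to a double bond. C4-C9 drops to a single bond. The open chain of the product runs from the oxygen through C5, C4, C9 and C2 to the chlorine atom. The substituents stay where they were: the phenyl group on C9, the chlorine atom and a hydrogen on C2, a hydrogen on C4. C2 is no stereocentre in the product, where it is a doubly bonded carbon at the end of the chain.

A bond's progress is the share made of its change in Wiberg bond order from end to end of the path; the energies, electronic, in the gas phase, at B3LYP-D3(BJ)/def2-SVP, count from the minimum at the reactant end of the path. This step's barrier is 23.4 kcal/mol and its reaction energy +3.2 kcal/mol. At the saddle point C5-C2 measures 2.11 Å (bond order 0.39). At the saddle point the breaking bond has come 59% of its way; its class, 632 steps computed alike, has a median of 59%, with eight of ten from 56% to 63%: this step lies inside that span. Up to a reaction energy of -1.5 kcal/mol, their median, these steps make up the half with the lower reaction energies, with saddle points at a median of 58%; the other half at 60%: in this class the bonds have come less far at the saddle points of the steps with the lower reaction energies; this step is of the half with the higher reaction energies. Its class beside two others computed alike, in the order of their median reaction energies; each gives that median and the median of how far the bonds have come at the saddle points: a 1,3-dipolar cycloaddition of a nitrile oxide to an alkene, 1,461 steps: -34.6 kcal/mol, 26%; a transfer of two hydrogens from an amine borane to a carbonyl group, 97 steps: -15.3 kcal/mol, 38%; this step's class, 632 steps: -1.5 kcal/mol, 59%. Eight of ten or more of the steps of this step's class keep within 4 points of its median; allow for as much on a next step of the class; less far the lower that next step's reaction energy. At the more reliable ωB97M-V/def2-TZVP the median reaction energy for the 1,3-dipolar cycloaddition of a nitrile oxide to an alkene would be about -45 kcal/mol in place of -34.6 kcal/mol.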